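What can be read off the drawing before any number is asked for? The reactant `CC1(C)[N:1]([CH3:9])[CH2:3]1` is a three-membered ring of one nitrogen and two carbons. N1 carries a methyl group, whose carbon is C9. One ring carbon carries two methyl groups and takes no part. The other ring carbon, C3, bears hydrogens, H3 among them. H9 sits on C9. The products are `CC1(C)[N+:1]([CH2-:9])=[CH:3]1` and `[H][H]`. In the drawn ylide N1 bears a formal positive charge, C9 a formal negative one, and the ring is still closed. C9-H9 breaks, C3-H3 breaks, and H9-H3 forms. The reacting atoms H9, C9, N1, C3 and H3 make up a ring of five atoms at the transition state.

What would one expect from this alone? The forecaster reasoned that two carbon-hydrogen bonds are given up and that the charged product should lie high in energy. It reasoned that the transition state should therefore sit toward the product side. The forecaster pictured H3 as the hydrogen that would leave with its electron pair and H9 as the one that would leave bare. It thought that the lone pair on N1 could support positive character at C3, so C3-H3 was expected to lengthen before C9-H9. From that the forecaster inferred that the path would run in two stages through one transition state. The forecaster weighed the two cleavages against the partly made bond between the hydrogens and guessed a barrier on that basis.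

A sceptic needs conventions before trusting any figure. For the energies, barriers are counted from the minimum at the reactant end of the path; unless something else is named they are given in electronic energy, in the gas phase, at B3LYP-D3(BJ)/def2-SVP. For the bonds, the bond orders are of Wiberg's kind, in the IAO basis.

Where do the two hydrogens stand near the start of the stretch, and what has been paid by then? The calculation finds that at 5% of the stretch of the path in which the bonds change the electronic energy at B3LYP-D3(BJ)/def2-SVP in the gas phase is 37.9 kcal/mol above the minimum at the reactant end of the path, with H9-H3 at 1.55 Å (bond order 0.06), C9-H9 at 1.38 Å (0.85), C3-H3 at 1.19 Å (0.88).

Next to ask is where the top of the path lies. According to the calculation, the transition state comes at 48% of the stretch of the path in which the bonds change. On its position: the blind forecast that the transition state would be late holds: judged by how far the bond changes have come, the transition state is late.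

How high is that top? The calculation gives a barrier of 81.1 kcal/mol in electronic energy above the minimum at the reactant end of the path at B3LYP-D3(BJ)/def2-SVP in the gas phase. On the same geometries it gives a barrier of 89.5 kcal/mol in electronic energy above the minimum at the reactant end of the path at ωB97M-V/def2-TZVP//B3LYP-D3(BJ)/def2-SVP in the gas phase. On the height: the blind forecast of 95.0 kcal/mol for the barrier in electronic energy above the minimum at the reactant end of the path at B3LYP-D3(BJ)/def2-SVP in the gas phase came out 13.9 kcal/mol too high.

Do the bonds go in turn? The calculation finds that along the path C3-H3 and H9-H3 change together. For the two breaking bonds, at the transition state, C9-H9 and C3-H3 are about equally far along. On the sequence: the blind forecast that C3-H3 would change before C9-H9 along the path has the numbers leaning against it: near the start of the stretch and again beyond the top they put C9-H9 ahead, mainly in length, though not by enough on every measure for a firm call. On the shape of the path: the forecast that the path would run in two stages does not hold: the path has a single stage.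

What is left of the two carbon-hydrogen contacts beyond the top, and how close are the two hydrogens to one another there? The calculation finds that at 73% of the stretch of the path in which the bonds change the electronic energy at B3LYP-D3(BJ)/def2-SVP in the gas phase is 77.9 kcal/mol above the minimum at the reactant end of the path, with H9-H3 at 0.80 Å (bond order 0.86), C9-H9 at 2.19 Å (0.10), C3-H3 at 1.97 Å (0.13).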